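How far along its path does the saddle point of this step lie, and does this step go with its class in that respect?

The groups at the reacting atoms can be read straight off the reaction as drawn: `C/[CH:8]=[N+:2](/C)[O-:1].C[C:5]([N+](=O)[O-])=[CH2:9]>>C[C@H:8]1[N:2](C)[O:1][CH2:9][C@@:5]1(C)[N+](=O)[O-]`. In the left-hand molecule C8 carries one methyl group and one hydrogen and is doubly bonded to N2. N2 carries a second methyl group and O1, and the formal charges of this molecule stand on these two atoms, plus on N2 and minus on O1. In the right-hand molecule C5 carries a methyl group and a nitro group, attached through the nitro nitrogen, and is doubly bonded to C9. C9 is a methylene end with two hydrogens and no other substituent. Both groups of the alkene therefore sit on one carbon, C5, and the other carbon, C9, bears none.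

As drawn, from left to right, this step is a 1,3-dipolar cycloaddition of a nitrone to an alkene.

Two bonds form between the partners, C8-C5 and O1-C9. The new bond C8-C5 joins the carbon of the nitrone to the carbon of the alkene that bears the methyl and nitro groups. The new bond O1-C9 joins the nitrone oxygen to the methylene carbon. In the same step C8-N2 drops to a single bond, and C5-C9 drops to a single bond. N2-O1 is drawn as a single bond on both sides of the arrow, and the product is drawn with no formal charge on N2 or on O1. The nitro group stays on C5 and keeps its own formal charges as drawn. In the product C5 has four neighbours and no hydrogen: C8, C9, its methyl carbon and the nitro nitrogen. C8 has N2, C5, its methyl carbon and its hydrogen. Both of these carbons are drawn with a defined configuration. The transition state of this step is exo, and at the saddle point the reacting atoms C8, N2, O1, C9 and C5 form a ring of five atoms. What remains to ask is how far C8-C5 and O1-C9 have come at that point.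

Energies are electronic, at B3LYP-D3(BJ)/def2-SVP in the gas phase, counted from the complex of the two partners; how far a bond has come means the share made of its change in Wiberg bond order between the path's two ends. 15.2 kcal/mol is the barrier, -15.7 kcal/mol the reaction energy. The saddle point in numbers: C8-C5 2.34 Å (bond order 0.30) and O1-C9 1.86 Å (bond order 0.52). At the saddle point the two forming bonds have come 42% of their way on the mean; its class, 415 steps computed alike, has a median of 39%, with eight of ten from 30% to 42%: this step lies at the upper edge of that span, within a point of its end. Of these steps the half with a reaction energy of -20.9 kcal/mol or under has its saddle points at a median of 37%, the other half at 41%: in this class the bonds have come less far at the saddle points of the more downhill steps; this step is of the less downhill half. Its class beside two others computed alike, in the order of their median reaction energies; each gives that median and the median of how far the bonds have come at the saddle points: a 1,3-dipolar cycloaddition of an azide to an alkyne, 145 steps: -66.6 kcal/mol, 22%; this step's class, 415 steps: -20.9 kcal/mol, 39%; a Nazarov cyclisation, 34 steps: -2.8 kcal/mol, 45%. A next step of this step's class has 9 points to allow for around the class's median: eight of ten or more of its steps keep within that; less far the more downhill that next step is.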